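Start at the reactant end of the path, where every bond still stands as drawn on the left of `Cc1ccc([C@@H:4]([C:9]#[CH:5])[O:7][CH:2]=[CH2:1])cc1>>Cc1ccc([CH:4]=[C:9]=[CH:5][CH2:1][CH:2]=[O:7])cc1`. The molecule on that side is an ether with two different carbon arms on one oxygen, O7. The step drawn here, read from left to right, is a propargyl Claisen-type [3,3]-sigmatropic rearrangement to an allene.

One arm is a vinyl group: O7 is bonded to C2, and C2 carries a double bond to the terminal methylene carbon C1. C2 has one hydrogen, C1 has two, and these two carbons bear no other substituent. The other arm starts at C4, a stereocentre as drawn. C4 carries O7, one hydrogen, a para-methylphenyl ring and the alkyne carbon C9. C9 is triply bonded to C5, the terminal alkyne carbon with its one hydrogen. The aryl ring thus sits directly on a reacting atom, C4, and its methyl group stands para to C4.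

Now trace the chain of atoms: C1, C2, O7, C4, C9, C5. Its two ends, C1 and C5, are carbons that carry only hydrogen beyond their chain neighbours. The new bond joins those two ends: C1-C5 forms. In the middle of the chain, O7-C4 breaks, and the ether link is lost. At the saddle point these six reacting atoms form a ring.

Four other bonds change their order in the same step. C2-O7 rises to a double bond, which gives the aldehyde group. C1-C2 drops to a single bond. C4-C9 rises to a double bond, and C9-C5 drops to a double bond. C9 is then the central carbon of an allene, double-bonded to both C4 and C5.

On the right stands an open chain. The para-methylphenyl ring sits on C4, one end of the allene. C5, the other end, carries the methylene carbon C1. C1 is bonded to C2, the aldehyde carbon, and O7 is its carbonyl oxygen. The product as drawn carries no stereo mark. Every hydrogen stays on the carbon that carried it in the reactant, and the aryl ring stays on C4.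

How far a bond has come means the share that it has made of its change in Wiberg bond order between the path's two ends; energies are electronic, at B3LYP-D3(BJ)/def2-SVP, in the gas phase, counted from the minimum at the reactant end of the path. The barrier comes to 22.9 kcal/mol, the reaction energy to -29.0 kcal/mol. At the saddle point C1-C5 measures 2.44 Å (bond order 0.23) and O7-C4 measures 1.91 Å (bond order 0.43). There the two forming and breaking bonds have come 38% of their way on the mean; in its class, 120 steps computed alike, the median is 38% and eight of ten lie between 32% and 41%: this step lies inside that span. These steps split at their median reaction energy, -24.9 kcal/mol: the more downhill half has its saddle points at a median of 37%, the other half at 40%: in this class the bonds have come less far at the saddle points of the more downhill steps; this step is of the more downhill half. Three classes, computed alike and ordered by their median reaction energies, each with that median and, behind it, the median of how far the bonds have come at its saddle points: 120 steps of the kind a 1,3-dipolar cycloaddition of an azomethine imine to an alkene: -37.5 kcal/mol, 31%; this step's own class, 120 steps: -24.9 kcal/mol, 38%; 210 steps of the kind an electrocyclic ring opening of a cyclobutene: -9.5 kcal/mol, 45%. In this step's class the bonds have come within 6 points of the class's median in eight of ten or more of the steps: so much to allow for on a next step of the class; less far the more downhill that next step is.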